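Notes to self on the cyanate shift in `CCC(=O)[C@@H:3]([CH:7]=[CH2:6])[O:2][C:5]#[N:1]`. Start from the drawing. C3 carries three things: the cyanate oxygen O2, the vinyl group made of C7 and C6, and the propanoyl ketone. O2 is bonded to C5, and C5 is triply bonded to N1. In `CCC(=O)/[CH:3]=[CH:7]/[CH2:6][N:1]=[C:5]=[O:2]` the nitrogen sits on C6 and the ketone is attached to an alkene carbon. Reading across: N1-C6 forms and O2-C3 breaks. C3-C7 and O2-C5 rise to double bonds, C7-C6 drops to a single bond, and C5-N1 drops from a triple to a double bond. The reacting atoms O2, C3, C7, C6, N1 and C5 form a ring of six atoms at the transition state, and there the ketone carbonyl is s-cis to the forming C3-C7 double bond.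

Now the blind view from structures only. The forecaster reasoned that the isocyanate group is intrinsically more stable than the cyanate group. It reasoned that the enone conjugation gained in the product should add to that driving force. The forecaster thought that this conjugation should be partly felt at the saddle point already. It also expected the s-cis arrangement to cost something over an unsubstituted allyl cyanate, and it guessed a moderate climb.

Convention before any energy: barriers are counted from the reactant at its lowest located minimum; unless something else is named they are given in electronic energy, in the gas phase, at ωB97M-V/def2-TZVP//B3LYP-D3(BJ)/def2-SVP. For this saddle point the calculation gives an 18.0 kcal/mol barrier in electronic energy above the reactant at its lowest located minimum at ωB97M-V/def2-TZVP//B3LYP-D3(BJ)/def2-SVP in the gas phase. Set against that number, the blind forecast of 25.0 kcal/mol for the barrier in electronic energy above the reactant at its lowest located minimum at ωB97M-V/def2-TZVP//B3LYP-D3(BJ)/def2-SVP in the gas phase was 7.0 kcal/mol too high. On the energy of the whole step: the blind forecast of -28.0 kcal/mol for the reaction energy in electronic energy between the separate, relaxed molecules of the two sides at ωB97M-V/def2-TZVP//B3LYP-D3(BJ)/def2-SVP in the gas phase was 2.5 kcal/mol too high.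

Next, the kind of energy. Zero-point energy is the vibrational energy that a molecule keeps even in its lowest vibrational state. With it included one gets a 17.0 kcal/mol barrier in electronic energy with zero-point energy above the reactant at its lowest located minimum at ωB97M-V/def2-TZVP//B3LYP-D3(BJ)/def2-SVP in the gas phase. The enthalpy version is a 16.7 kcal/mol barrier in enthalpy above the reactant at its lowest located minimum at ωB97M-V/def2-TZVP//B3LYP-D3(BJ)/def2-SVP in the gas phase. The harmonic free-energy version is a 17.9 kcal/mol barrier in free energy (harmonic, 1 atm) above the reactant at its lowest located minimum at ωB97M-V/def2-TZVP//B3LYP-D3(BJ)/def2-SVP in the gas phase. With the low modes treated after Grimme and the other standard state, the same saddle point has a 17.5 kcal/mol barrier in free energy (low modes after Grimme, 1 M) above the reactant at its lowest located minimum at ωB97M-V/def2-TZVP//B3LYP-D3(BJ)/def2-SVP in the gas phase.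

Finally, other levels on the same geometries: the barrier in electronic energy above the reactant at its lowest located minimum in the gas phase, always with the saddle point and the minima on both sides as optimised at B3LYP-D3(BJ)/def2-SVP, comes to 12.3 kcal/mol at B3LYP-D3(BJ)/def2-SVP, 11.7 kcal/mol at B3LYP/6-31G(d), 20.5 kcal/mol at M06-2X/6-31G(d), 14.5 kcal/mol at PBE0-D3(BJ)/def2-TZVP and 18.0 kcal/mol at ωB97M-V/def2-TZVP. Against the geometry's own level, in electronic energy in the gas phase, the change from B3LYP-D3(BJ)/def2-SVP to M06-2X/6-31G(d)//B3LYP-D3(BJ)/def2-SVP raises the barrier, counted from the reactant at its lowest located minimum, by 8.2 kcal/mol. For the other hybrid, in electronic energy in the gas phase, the change from B3LYP-D3(BJ)/def2-SVP to PBE0-D3(BJ)/def2-TZVP//B3LYP-D3(BJ)/def2-SVP raises the barrier, counted from the reactant at its lowest located minimum, by 2.3 kcal/mol.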